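The ring of atoms in which the bonds change in `c1ccc([N+:2](=[CH2:4])[O-:1])cc1.N#CC[CH:3]=[CH2:6]>>N#CC[C@@H:3]1[CH2:4][N:2](c2ccccc2)[O:1][CH2:6]1` has five members at the transition state: O1, N2 and C4 of the nitrone, C3 and C6 of the alkene. The nitrone `[CH2:4]=[N+:2]([O-:1])c1ccccc1` brings three of these atoms in a row: the methylene carbon C4, the nitrogen N2, which carries the phenyl group and a formal positive charge, and the oxygen O1, which carries a formal negative charge. The alkene `[CH2:6]=[CH:3]CC#N` brings the other two: C3, the inner carbon of the double bond, which carries the cyanomethyl group, and C6, the terminal methylene carbon. Among the reacting atoms, two bonds are drawn as double: the carbon-nitrogen bond of the nitrone and the carbon-carbon bond of the alkene. As drawn, the methylene carbon of the nitrone meets the substituted carbon of the alkene, and the oxygen meets the terminal carbon. Two bonds form in this step, C4-C3 and O1-C6. C4-N2 drops to a single bond, and C3-C6 drops to a single bond. N2-O1 is drawn as a single bond on both sides of the arrow. The product `N#CC[C@H:3]1[CH2:6][O:1][N:2](c2ccccc2)[CH2:4]1` is an isoxazolidine, a saturated five-membered ring that runs O1, N2, C4, C3, C6, and it bears no formal charge. The cyanomethyl group stands on C3, which is bonded to C4 and C6 and is a stereocentre as drawn. The phenyl group stays on N2, and the cyano group is drawn the same on both sides. The transition state of this step is endo.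

No structure was relaxed in a solvent: each number there rests on single points at the gas-phase geometries and is set against the gas phase; energies are electronic, at B3LYP-D3(BJ)/def2-SVP, the barrier counted from the complex of the two partners; 0.5 kcal/mol or less counts as about the same. For this endo transition state the calculation finds a barrier of 10.4 kcal/mol in the gas phase. The conductor-like model raises the barrier by 0.9 kcal/mol in acetonitrile and raises it by 0.5 kcal/mol in toluene: the second counts as about the same as in the gas phase. SMD raises the barrier by 0.4 kcal/mol in acetonitrile and raises it by 0.3 kcal/mol in toluene: both count as about the same as in the gas phase. For each solvent the two continuum models, the conductor-like one and SMD, give barriers within 0.5 kcal/mol of each other. Charges are IAO charges. The labelled atoms are, as drawn, O1, N2 and C4 of the nitrone and C3 and C6 of the alkene: at them C4-C3 and O1-C6 form, C4-N2 drops to a single bond, C3-C6 drops to a single bond, and N2-O1 is drawn single on both sides. Signs aside, the labelled atoms bear 0.24 e less charge at the transition state than at the reactant end of the path. Of every 100 steps computed alike whose labelled atoms bear over 0.10 e less charge, signs aside, at the transition state, acetonitrile in the conductor-like model lowers the barrier in 31, leaves it about the same in 35 and raises it in 34: this step is one of the 34 with the higher barrier; in SMD acetonitrile leaves this step's barrier about the same.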